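In the nitrile imine `Cl[C:1]#[N+:3][N-:5]c1ccccc1`, a chlorine atom sits on C1 and a phenyl ring on N5; in the alkene `O=[N+]([O-])[CH:4]=[CH2:8]`, a nitro group sits on C4, and C8 is the methylene end. The two molecules give a single product, `O=[N+]([O-])[C@H:4]1[C:1](Cl)=[N:3][N:5](c2ccccc2)[CH2:8]1`. As drawn, from left to right, this step is a 1,3-dipolar cycloaddition of a nitrile imine to an alkene. On the left, C1 is the carbon end of the nitrile imine: it is joined to N3 by a triple bond and carries the chlorine atom as its one further substituent. N3 bears a formal positive charge and N5, at the other end, a formal negative charge. In the alkene, C4 and C8 share a double bond; C4 holds one hydrogen atom beside the nitro group, and C8 holds two hydrogen atoms. Two bonds form: C1-C4 joins the carbon end of the nitrile imine to the nitro-bearing carbon, and N5-C8 joins the phenyl-bearing nitrogen to the methylene end. C4-C8 drops to a single bond. C1-N3, triple on the left, is double on the right. The product is a pyrazoline with a ring of five atoms, in the order C1, N3, N5, C8, C4, and neither N3 nor N5 bears a formal charge there. C4 is a stereocentre, drawn as a single configuration, with the nitro group and one hydrogen atom as its substituents outside the ring. C8 is a ring methylene group between N5 and C4. Only the level of the energy changes: the geometries are those of B3LYP-D3(BJ)/def2-SVP; all energies are electronic energies in the gas phase; reaction energies are differences between the separate, relaxed molecules of the two sides. At M06-2X/def2-TZVP this step's reaction energy is -69.8 kcal/mol; at ωB97M-V/def2-TZVP it is -73.3 kcal/mol, a shift of -3.5 kcal/mol. Within the class, over 323 counted steps, the median shift is -3.4 kcal/mol and eight of ten fall between -4.1 kcal/mol and -2.9 kcal/mol; this step is among those counted and lies inside that span. Given a further step of the class, the reaction energy at ωB97M-V/def2-TZVP is estimated as the one at M06-2X/def2-TZVP less 3.4 kcal/mol, give or take 0.7 kcal/mol, as far as that span reaches from the median; it is the shift's spread that the margin measures: how near either level comes to the true value is another matter. On this step: -69.8 kcal/mol less 3.4 kcal/mol gives -73.2 kcal/mol, against -73.3 kcal/mol at ωB97M-V/def2-TZVP, 0.1 kcal/mol away, inside the margin.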